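The drawing `COC(=O)[C:5]1=[CH:2][C@H:9]2[O:3][C:11](=O)[C@@H:10]1[C:6](C)=[C:8]2C>>COC(=O)[c:5]1[cH:2][cH:9][c:8](C)[c:6](C)[cH:10]1.O=[C:11]=[O:3]` places a methyl ester on C5, next to the bridgehead C10, a methyl group on C6, also next to C10, and a second methyl group on C8, next to the bridgehead C9, while C2, the remaining alkene carbon, carries a hydrogen. As drawn, from left to right, this step is a retro-Diels-Alder loss of carbon dioxide from the bicyclic adduct of a 2-pyrone and an alkyne. The reactant is a single molecule in which three bridges of two atoms each join C9 and C10: the alkene carbons C5 and C2, the alkene carbons C6 and C8, and the lactone atoms O3 and C11, with the carbonyl oxygen on C11. C9 and C10 each carry one hydrogen, and each is a stereocentre. The product side holds two molecules. One is carbon dioxide, built from C11, O3 and the carbonyl oxygen of the lactone. The other is a methyl benzoate with two ring methyl groups, its six-membered ring made of C5, C2, C9, C8, C6 and C10; the ester stands para to the methyl group on C8 and meta to the one on C6. Two bonds break: C10-C11 and C9-O3, which tie the lactone bridge to the two bridgeheads. Between atoms that are apart in the reactant, no new bond forms. O3-C11 rises to a double bond in carbon dioxide. C10-C5, C10-C6, C2-C9 and C9-C8 gain double-bond character in the new benzene ring, and C5-C2 and C6-C8, drawn double in the reactant, become bonds of that same ring. The two reaction energies told here are taken between the separate, relaxed molecules of the two sides, as the product side's energy less the reactant side's; in this class one molecule becomes two; a single level serves throughout, B3LYP-D3(BJ)/def2-SVP in the gas phase, for geometries and harmonic frequencies too. This step has an electronic reaction energy of -45.4 kcal/mol; with zero-point energy it stands at -47.6 kcal/mol: a correction of -2.2 kcal/mol. The correction is a change in zero-point energy, the energy that every vibration keeps even at absolute zero: two molecules made from one have fewer vibrations together than the one had. Across all classes, over 8,144 computed steps in which one molecule becomes two (none larger than 24 non-hydrogen atoms), around a median of -3.8 kcal/mol, four in five of the corrections lie from -5.0 kcal/mol to -2.4 kcal/mol; for any such step of a class not counted here: take 3.8 kcal/mol off its electronic reaction energy; margin 1.4 kcal/mol. Counting this class alone, 367 steps give a median correction of -2.1 kcal/mol, four in five between -2.4 kcal/mol and -1.6 kcal/mol; the step told here stands inside that range. The class's rule gives a further step's reaction energy with zero-point energy as its electronic reaction energy less 2.1 kcal/mol, give or take 0.5 kcal/mol (how far that range reaches from its median); what the margin covers is the correction's spread, not the error of a reaction energy. On this step, by the count of molecules alone, -45.4 kcal/mol less 3.8 kcal/mol gives -49.2 kcal/mol, 1.6 kcal/mol from the computed -47.6 kcal/mol: outside the count's margin of 1.4 kcal/mol. With the class known, -45.4 kcal/mol less 2.1 kcal/mol comes to -47.5 kcal/mol, which leaves 0.1 kcal/mol to the computed -47.6 kcal/mol, inside the class's margin of 0.5 kcal/mol; the nearer estimate is the class's.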